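The reactant `FC(F)(F)C/[C:5](=[O+:3]/[O-:2])[CH2:1]C(F)(F)F` is a carbonyl oxide whose carbon, C5, bears two trifluoroethyl groups, identical in constitution. C5 is doubly bonded to O3, O3 is singly bonded to the terminal oxygen O2, and the formal charges as drawn are plus on O3 and minus on O2. The methylene carbon of one of the two groups is labelled C1: it stands next to C5, it bears a trifluoromethyl group and two hydrogens, and one of those hydrogens is H1. The second trifluoroethyl group has no labelled atom and stands on C5 on both sides of the reaction. The product `FC(F)(F)C/[C:5]([O:3][OH:2])=[CH:1]\C(F)(F)F` is a hydroperoxide with no formal charges. In it, C5 and C1 are joined by a double bond, C5 bears O3 and the second trifluoroethyl group, O3 is bonded to O2, O2 bears the former H1, and C1 keeps one hydrogen and its trifluoromethyl group.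

As drawn, from left to right, this step is a 1,4-shift of a hydrogen from the syn alkyl group of a carbonyl oxide to its end oxygen.

Setting the two drawings side by side, atom by atom, gives the account of the step. H1-O2 forms. H1-C1 breaks. The hydrogen H1 thus passes from the carbon C1 to the oxygen O2, along the chain C1, C5, O3, O2. With H1 gone from C1, C1-C5 rises to a double bond, and C5-O3 drops to a single bond. The oxygen-oxygen bond is drawn single on both sides, and no carbon-carbon bond forms or breaks as drawn. The plus on O3 and the minus on O2 are gone in the product.

Two substituents therefore stand at the reacting atoms throughout: the trifluoromethyl group on C1, and the second trifluoroethyl group, attached through its methylene carbon to C5. Neither is altered in the step. The two oxygens carry no substituent at all beyond the atoms of the chain and, in the product, H1. The drawings give the two ends of the step; where between them the saddle point lies is a matter for the calculation, which followed the path from that saddle point down to both ends.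

Energies are electronic, at B3LYP-D3(BJ)/def2-SVP in the gas phase, counted from the minimum at the reactant end of the path; how far a bond has come means the share made of its change in Wiberg bond order between the path's two ends. 13.9 kcal/mol is the barrier, -19.4 kcal/mol the reaction energy. The saddle point has H1-O2 at 1.35 Å (bond order 0.37) and H1-C1 at 1.34 Å (bond order 0.50). At the saddle point the two forming and breaking bonds have come 43% of their way on the mean; its class, 54 steps computed alike, has a median of 44%, with eight of ten from 42% to 48%: this step lies at the lower edge of that span, within a point of its end. Halved at the median of their reaction energies, -17.3 kcal/mol, these steps show a median of 43% at the saddle points of the more downhill half and of 46% in the other half: 3 points apart, the more downhill half the less far along, but step by step the tie is weak (a correlation of +0.27 between reaction energy and progress; under +0.50): in this class the two halves do not part clearly; this step is of the more downhill half. Its class beside two others computed alike, in the order of their median reaction energies; each gives that median and the median of how far the bonds have come at the saddle points: a 1,3-dipolar cycloaddition of an azomethine imine to an alkene, 126 steps: -37.4 kcal/mol, 31%; this step's class, 54 steps: -17.3 kcal/mol, 44%; an azide-tetrazole ring closure, 421 steps: +1.0 kcal/mol, 36%. Within 4 points of the median of this step's class: there lie eight of ten or more of its steps, and so much a next step of the class has to allow for. At the more reliable ωB97M-V/def2-TZVP the median reaction energy for the azide-tetrazole ring closure would be about -5 kcal/mol in place of +1.0 kcal/mol, so over half of the steps counted for it are downhill, not uphill.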